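The forecaster thought at once of the four-membered ring on the left of the arrow. Drawn in full, the step is `O=[C:9]1[CH2:5][CH:6]=[C:8]1c1ccoc1>>O=[C:9]=[C:8](c1ccoc1)[CH:6]=[CH2:5]`. As drawn, from left to right, this step is an electrocyclic ring opening of a cyclobutenone to a vinylketene. The ring holds C9, C5, C6 and C8. C9 carries the carbonyl oxygen, C5 is the methylene end, and C8 carries the furyl group. Reading across the arrow, C9-C5 breaks, C9-C8 rises to a double bond, C6-C5 rises to a double bond, and C8-C6 drops to a single bond. On the right, C9 stands between the oxygen and C8 with a double bond on each side, and C6 and C5 make a vinyl group on C8.

The forecaster reasoned that opening the ring should push the step forward. It argued that the lost sigma bond and the twisting of the methylene end should push back. The forecaster thought the furyl group on C8 would help because it would conjugate with the new ketene and vinyl units. The forecaster concluded that this conjugation should lower the barrier somewhat. The forecaster pictured C9-C5 at the transition state as stretched past a normal single bond and still short of the open product. The forecaster expected the two ends of the step to lie close in energy, and it reasoned that the transition state should then stand midway between closed ring and open product.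

Now for the calculation. Unless something else is named, an energy here is a free energy (harmonic, 1 atm) at B3LYP-D3(BJ)/def2-TZVP on geometries from B3LYP-D3(BJ)/def2-SVP in the gas phase, and a barrier is counted from the minimum at the reactant end of the path. For the climb out of the closed ring, the calculation gives a 22.9 kcal/mol barrier in free energy (harmonic, 1 atm) above the minimum at the reactant end of the path at B3LYP-D3(BJ)/def2-TZVP//B3LYP-D3(BJ)/def2-SVP in the gas phase. The blind forecast of 28.0 kcal/mol for the barrier in free energy (harmonic, 1 atm) above the minimum at the reactant end of the path at B3LYP-D3(BJ)/def2-TZVP//B3LYP-D3(BJ)/def2-SVP in the gas phase was 5.1 kcal/mol too high. The step as a whole comes with a reaction energy in free energy (harmonic, 1 atm) between the minima at the two ends of the path at B3LYP-D3(BJ)/def2-TZVP//B3LYP-D3(BJ)/def2-SVP in the gas phase that comes to -2.8 kcal/mol. The path has a single stage, and its saddle point carries a single imaginary frequency of 661i cm-1.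

Next comes the geometry of the ring bond. The closed ring has C9-C5 measuring 1.56 Å at the reactant end of the path. The optimised saddle point has C9-C5 measuring 2.11 Å at the transition state. The forecast of 2.12 Å for C9-C5 was 0.01 Å too long, which counts as a hit.

The electrons are the last thing to look at. By bond order is meant the Wiberg bond order in the IAO basis, by charge the IAO charge, at B3LYP-D3(BJ)/def2-SVP. The carbonyl end runs from 0.38 e on C9 at the reactant end of the path to 0.39 e on C9 at the transition state. The methylene end runs from -0.30 e on C5 at the reactant end of the path to -0.37 e on C5 at the transition state. Across the ring at the saddle point, the computed structure shows a bond order of 0.44 for C9-C5, beside a bond order of 1.28 for C9-C8. The remaining pair of bonds shows a bond order of 1.37 for C6-C5 and a bond order of 1.37 for C8-C6. C9-C5 stands at 56% of its change in bond order. The blind forecast that the transition state would be central holds: this is a central transition state.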